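How high is the barrier in each of these compounds? I went to the drawings first and to the energies afterwards. The origin of both energies and geometries is the neural network potential OrbMol v2. In all of these compounds no bond forms or breaks, and start and end carry the same drawing. Each shows the passage of two joined aromatic rings through one plane. Read each drawing outward from the bond that turns, ring by ring.

Molecule A, `c1cn[c:6](-[c:5]2[c:4](-[c:1]3[cH:7]ccc[c:3]3C)[s:2]c(n2)CCC)cc1N`, is a thiazole with a propyl chain on the carbon between S2 and the ring nitrogen, away from the axis. The moving part is the bond C4-C1, which joins the thiazole to a benzene ring, and C6 belongs to a pyridine carrying an amino group. Around C4-C1 of molecule A, C5 bears an aryl ring, S2 is bare, C3 bears a methyl group and C7 bears a hydrogen. In the flat form of molecule A C5 lines up with C7, and S2 with C3.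

Molecule B, `c1cc[c:16]([F:9])[c:15]([cH:12]1)-[c:10]1[n:13]c(o[c:11]1-[c:14]1ccccc1)CCC(O)=O`, is an oxazole with a propanoic acid chain on the carbon between the ring oxygen and N13, again away from the axis. Here the bond C15-C10 does the turning and links the oxazole to a benzene ring, while C14 opens a plain phenyl ring. Next to the axis of molecule B, C11 bears an aryl ring, N13 is bare, C16 bears a fluorine and C12 bears a hydrogen. In the flat form of molecule B C16 lines up with N13, and C12 with C11.

Molecule C, `C1C(C1)n1c[c:21](-[c:24]2[n:19](-[c:22]3[c:23](C)ccc[cH:18]3)[c:20]([nH]n2)=S)c(c2cc(c(c(OC)c21)F)F)=O`, is a quinolone with a cyclopropyl group on its ring nitrogen, and a methoxy group and fluorine atoms on its benzo ring. The bond C24-C21 ties a triazole thione to the quinolone, beside the carbonyl, and the triazole keeps a hydrogen on the nitrogen next to C20. The turning bond is N19-C22, the only axis of the set with a nitrogen at one end. Next to the axis of molecule C, C24 bears an aryl ring, C20 bears a sulfur substituent, C23 bears a methyl group and C18 bears a hydrogen. Going through the plane brings C24 of molecule C past C18 and C20 past C23.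

How do the barriers rank across the set? Here are the results, compound by compound. Numbers mean gas-phase electronic energy, measured from the first minimum. The calculation gives a climb of 10.6 kcal/mol to the saddle point for molecule A. Each barrier comes from one starting conformer only. At the top the twist of one ring against the other of molecule A comes to 3°; it is about 85° at the outset and about 65° at the finish. Where C5 of molecule A passes C7, C6···H7 closes to 2.23 Å at the top. The group joined through C5-C6 of molecule A turns as well. The step of molecule A ends 3.6 kcal/mol above its start.

The oxazole acid takes a barrier of 4.7 kcal/mol for molecule B. The angle between the two ring planes of molecule B goes from about 55° at the outset to 5° at the top and to about 55° at the finish. Where C16 of molecule B passes N13, F9···N13 closes to 2.67 Å at the top. C11-C14 of molecule B turns as well on the way. End minus start of molecule B is 0.2 kcal/mol, too little to call one the lower.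

The quinolone demands a climb of 32.8 kcal/mol to the saddle point for molecule C. The angle between the two ring planes of molecule C moves from about 70° through 4° at the top to about 85°. On the edge where C24 of molecule C faces C18, the closest contact at the top is C21···H18 at 2.08 Å. The end minus the start of molecule C comes to 0.9 kcal/mol, and the two count as level.

That completes the energies. One saddle point was found for each molecule, and others may exist. Keep that in mind when you plan around these cores. These molecules differ in more than the groups next to the axis. Behind the calculation stands a single reference method. The potential was built to copy ωB97M-V in def2-TZVPD. Put side by side, the order reads as follows. Ranked by rising barrier: molecule B, molecule A, molecule C.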